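The ring in which the bonds change has six atoms, and the acetamido member shows where they lie: `CC(=O)N[c:3]1o[cH:7][cH:6][cH:2]1.c1coc(C[CH:4]=[O:5])c1>>CC(=O)N[C@:3]12O[C@H:7]([CH:6]=[CH:2]1)[C@H:4](Cc1ccco1)[O:5]2`. Read along the ring, the atoms are C3, C2, C6 and C7 of the substituted furan, then C4 and O5 of the aldehyde, and the ring closes from O5 back onto C3. Two bonds form, C7-C4 and C3-O5. On the product side, C4-O5 drops to a single bond, C2-C3 drops to a single bond, C7-C6 drops to a single bond, and C6-C2 rises to a double bond. The oxygen of the furan stays bonded to both C3 and C7, and in the product it bridges these two atoms. The aldehyde partner is the same in all four members, `[O:5]=[CH:4]Cc1ccco1`. Its own furan ring hangs on the methylene next to C4 and takes no part in the bond changes as drawn.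

What varies is the group on C3, the carbon that receives O5. C7, the carbon that receives C4, bears hydrogen in every member. The four substituted furans are `CC(=O)N[c:3]1[cH:2][cH:6][cH:7]o1` with the acetamido group, `CC[c:3]1[cH:2][cH:6][cH:7]o1` with the ethyl group, `CS[c:3]1[cH:2][cH:6][cH:7]o1` with the methylthio group and `Br[c:3]1[cH:2][cH:6][cH:7]o1` with the bromo group. Each group sits directly on a reacting atom, at one end of the four-carbon stretch of the furan. C7, the carbon of the other new bond, is linked to C3 through the furan oxygen.

By the atom bonded to C3, the members fall into two sets. The ethyl group attaches through carbon; the other three attach through nitrogen in the acetamido group, sulfur in the methylthio group and bromine in the bromo group. A second division runs by what lies beyond that atom: the bromo group ends there, the methylthio group continues to a methyl carbon, the ethyl group also ends in a methyl carbon, and the acetamido nitrogen carries hydrogen and an acetyl carbonyl. The ring of six atoms, the two new bonds and the aldehyde are common to the four.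

Several questions are open. How high does each barrier stand? Where does each reaction energy lie? How far has each new bond come at the transition state? Do the figures at C3-O5 and those at C7-C4 move alike from member to member? And which of these quantities goes along with the barrier?

Start with the climb itself. Unless the sentence names something else, read every energy as electronic energy at ωB97M-V/def2-TZVP on geometries from B3LYP-D3(BJ)/def2-SVP in the gas phase and every barrier as measured from the separated molecules. For the four transition states, in rising order of the barrier in electronic energy above the separated molecules at ωB97M-V/def2-TZVP//B3LYP-D3(BJ)/def2-SVP in the gas phase: the acetamido member, 16.7 kcal/mol; the methylthio member, 17.8 kcal/mol, and the ethyl member, 18.8 kcal/mol, about the same; the bromo member, 22.1 kcal/mol. The series spans a range of 5.4 kcal/mol between the lowest and the highest value of the barrier in electronic energy above the separated molecules at ωB97M-V/def2-TZVP//B3LYP-D3(BJ)/def2-SVP in the gas phase in the series.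

Now the other end of the path. Does the reaction energy go along with the barrier here? In rising order of the reaction energy in electronic energy between the separate, relaxed molecules of the two sides at ωB97M-V/def2-TZVP//B3LYP-D3(BJ)/def2-SVP in the gas phase: the acetamido member, -4.3 kcal/mol; the ethyl member, -3.2 kcal/mol, and the bromo member, -2.8 kcal/mol, about the same; the methylthio member, -1.7 kcal/mol.

Where along the path does the transition state stand in these members? The transition state is central in all four members.

The remaining questions concern the new bonds themselves, and for these bond orders are Wiberg bond orders in the IAO basis, at B3LYP-D3(BJ)/def2-SVP. Which of the two new bonds has come further at the transition state? C7-C4 is further along than C3-O5 at the transition state of the acetamido member. Bond by bond, C7-C4 has covered 74% of the way to its product bond order at the transition state of the acetamido member, and C3-O5 has covered 32% of the way to its product bond order. With sulfur on C3, C7-C4 has covered 73% of the way to its product bond order at the transition state of the methylthio member, and C3-O5 has covered 35% of the way to its product bond order. The two remaining members are worth a look of their own. At the transition state of the bromo member, C7-C4 is further along than C3-O5, and at the transition state of the ethyl member, C3-O5 is less advanced than C7-C4. With bromine on C3, C7-C4 has covered 68% of the way to its product bond order at the transition state of the bromo member, and C3-O5 has covered 36% of the way to its product bond order. For the ethyl group, C7-C4 has covered 64% of the way to its product bond order at the transition state of the ethyl member, and C3-O5 has covered 38% of the way to its product bond order.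

How evenly do the two bonds change? The calculation assigns a synchronicity of 0.60 at the transition state of the acetamido member and a synchronicity of 0.65 at the transition state of the methylthio member. Beside these stand a synchronicity of 0.69 at the transition state of the bromo member and a synchronicity of 0.74 at the transition state of the ethyl member.

Distances at the transition state are the quantity that remains, beginning with the new carbon-carbon bond. In rising order of the length of C7-C4 at the transition state: the acetamido member, 1.75 Å, and the methylthio member, 1.76 Å, about the same; the bromo member, 1.80 Å; the ethyl member, 1.85 Å. Does this distance go along with the barrier here? Among the four members, in three of the four pairs that differ in both, the lower barrier in electronic energy above the separated molecules at ωB97M-V/def2-TZVP//B3LYP-D3(BJ)/def2-SVP in the gas phase goes with the shorter C7-C4 distance at the transition state, in the other one with the longer; in one further pair the barrier differs though that distance does not.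

Now the second new bond. In rising order of the length of C3-O5 at the transition state: the ethyl member, 2.03 Å, and the bromo member, 2.06 Å, about the same; the methylthio member, 2.10 Å, and the acetamido member, 2.12 Å, about the same. And does this second distance go along with the barrier? Among the four members, in every pair that differs in both, the lower barrier in electronic energy above the separated molecules at ωB97M-V/def2-TZVP//B3LYP-D3(BJ)/def2-SVP in the gas phase goes with the longer C3-O5 distance at the transition state; in two further pairs the barrier differs though that distance does not.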